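`C=C/[CH:4]=[N+:1](/C)[CH2-:8].CO[C:9]#[C:6]C>>C=C[C@@H:4]1[N:1](C)[CH2:8][C:9](OC)=[C:6]1C`

`C=C/[CH:4]=[N+:1](/C)[CH2-:8].C[C:6]#[C:9]C(F)(F)F>>C=C[C@@H:4]1[N:1](C)[CH2:8][C:9](C(F)(F)F)=[C:6]1C`

One class holds both reactions shown: taken from left to right as drawn, either one is a 1,3-dipolar cycloaddition of an azomethine ylide to an alkyne.

Both the methoxy member and the trifluoromethyl member start from the same azomethine ylide. It carries a vinyl group on C4, a double bond C4-N1, a methyl group and the positive charge on N1, and the negative charge on the methylene end C8. Its partner on the left-hand side is an alkyne with a triple bond C6-C9 and a methyl group on C6. On the right-hand side of each reaction stands one molecule, built on a five-membered ring of N1, C4, C6, C9 and C8. That molecule has two bonds that the left-hand side lacks, C4-C6 and C8-C9. The C6-C9 triple bond is a double bond there, C4-N1 is a single bond, and the formal charges on N1 and C8 are gone. The one change from member to member is the group on C9: a methoxy group, bonded through its oxygen, in the methoxy member, and a trifluoromethyl group, bonded through its carbon, in the trifluoromethyl member. That group sits directly on an atom whose bonds change, on both sides. On the left, C9 holds it at one end of the triple bond; on the right, C9 holds it on the ring double bond, beside the new C8-C9 bond.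

Either member's reaction energy is a difference between the separate, relaxed molecules of the two sides: right-hand side less left-hand side; lower means more negative or less positive, and a lower member is named only where the two differ by more than 1.0 kcal/mol; the structures of reactants and products were optimised once, at B3LYP-D3(BJ)/def2-SVP, and both levels use them; only the level changes; the reaction energies stay electronic and in the gas phase.

At B3LYP-D3(BJ)/def2-SVP the methoxy member shows a reaction energy of -83.4 kcal/mol, the trifluoromethyl member one of -81.2 kcal/mol; the two differ by 2.2 kcal/mol, with the methoxy member the lower.

At B3LYP-D3(BJ)/def2-TZVP the reaction energy of the methoxy member is -76.4 kcal/mol and that of the trifluoromethyl member -73.2 kcal/mol: a difference of 3.2 kcal/mol, and the methoxy member lies lower.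

Subtracting the methoxy member's reaction energy from the trifluoromethyl member's gives the energy of a formal exchange: the trifluoromethyl member's reaction forwards, the methoxy member's backwards.

The shifts from B3LYP-D3(BJ)/def2-SVP to B3LYP-D3(BJ)/def2-TZVP are +7.0 kcal/mol (the methoxy member) and +8.0 kcal/mol (the trifluoromethyl member); the difference between the two changes by 1.0 kcal/mol, from +2.2 kcal/mol to +3.2 kcal/mol.

From 374 reactions of this class 545 pairs were formed and counted: one reaction energy shifts by 7.3 kcal/mol and a pair's difference by 0.5 kcal/mol (median sizes); in eight pairs out of ten the difference changes by 0.9 kcal/mol at most; for the 468 pairs that can be ranked at B3LYP-D3(BJ)/def2-SVP, the ranking at B3LYP-D3(BJ)/def2-TZVP is the same in 448, reversed in none and too close to call in 20; this pair is part of that count.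

If a further pair from the class is to be judged, estimate the difference at B3LYP-D3(BJ)/def2-TZVP by the one at B3LYP-D3(BJ)/def2-SVP; eight times out of ten the two lie within 0.9 kcal/mol; the lower member stays the lower in 448 of 468 pairs that can be ranked; the 0.5 kcal/mol of a difference compares with 7.3 kcal/mol for a reaction energy on its own: at least double; whether either level is right in itself, these counts do not say.

In this pair the difference changes by 1.0 kcal/mol, outside the rule's 0.9 kcal/mol; the methoxy member stays the lower member, at B3LYP-D3(BJ)/def2-SVP and at B3LYP-D3(BJ)/def2-TZVP.

How often such an estimate holds was counted on some computed cases of the class; for further cases it may hold less often.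

On the same geometries the more reliable ωB97M-V/def2-TZVP gives reaction energies of -89.6 kcal/mol for the methoxy member and -86.6 kcal/mol for the trifluoromethyl member.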